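Which bonds change in `CCC[C:7](CCC)=[C:6]=O.C[C:1]#[CH:2]>>CCC[C:7]1(CCC)[C:6](=O)[C:1](C)=[CH:2]1`, and what barrier does the step have? As drawn, from left to right, this step is a [2+2] cycloaddition of a ketene with an alkyne to a cyclobutenone. Two bonds have to be made, C7-C2 and C6-C1, and the drawing marks none as broken outright: C7-C6 drops to a single bond, and C1-C2 drops to a double bond. The first reactant, `CCC[C:7](=[C:6]=O)CCC`, is the ketene. Its C7 carries two propyl groups and is double-bonded to C6, and C6 is double-bonded to the oxygen atom. The second reactant, `[CH:2]#[C:1]C`, is an alkyne with a terminal triple bond, in which C1 carries a methyl group and C2 carries a hydrogen atom. In the product, `CCC[C:7]1(CCC)[CH:2]=[C:1](C)[C:6]1=O`, a four-membered ring closes through C7, C6, C1 and C2. There C7 has four carbon neighbours: its two propyl groups, C6 and C2. C6 is the ketone carbon of the ring and lies between C7 and C1. The methyl group stands on the ring carbon next to C6, and the hydrogen atom stands on the ring carbon next to C7. Nothing was optimised in a solvent model: the gas-phase geometries are kept, and the energy in such a model is computed on them as they are; as its zero a barrier has the separated molecules; every barrier here is an electronic energy at B3LYP-D3(BJ)/def2-SVP. From the gas phase to a conductor-like polarizable continuum model of acetonitrile this step's barrier goes from 24.8 kcal/mol to 22.9 kcal/mol, and the shift is -1.9 kcal/mol. Among the steps counted for the class, 80 in all, the median shift of the barrier is -1.7 kcal/mol; eight of ten lie between -3.2 kcal/mol and -0.4 kcal/mol; this step belongs to those counted and lies within that span. Should a further step of the class come up, take 1.7 kcal/mol off the value in the gas phase, and the result estimates that step's barrier in the conductor-like model of acetonitrile; the margin on that is 1.5 kcal/mol, the span's greatest distance from the median; what the margin covers is the shift's spread among the counted steps, not a model's error; with 1.5 kcal/mol of margin on 1.7 kcal/mol, eight cases of ten share the sign of the shift, while its size runs from -3.2 kcal/mol to -0.4 kcal/mol. With this step's own numbers the rule reads 24.8 kcal/mol less 1.7 kcal/mol, or 23.1 kcal/mol; the calculation in the conductor-like model of acetonitrile gives 22.9 kcal/mol, and that leaves 0.2 kcal/mol, inside the margin; without the 1.7 kcal/mol of the rule the gap is 1.9 kcal/mol.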